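The forecaster could see the structures, the bonds that change, the level, the medium and what was asked; it could see no number from the calculation. The step as drawn, for my own reference: `O=[c:5]1[o:6][c:3](-c2cccc(Oc3ccccc3)c2)[n:7][s:4]1>>O=[C:5]=[O:6].c1ccc(Oc2cccc([C:3]#[N+:7][S-:4])c2)cc1`. As drawn, from left to right, this step is a loss of carbon dioxide from a 1,3,4-oxathiazol-2-one to a nitrile sulfide.

Reading the drawing first. The ring has five atoms, in the order C3, N7, S4, C5, O6. C5 carries the exocyclic carbonyl oxygen. C3 carries the aryl group, a phenyl ring with a phenoxy group meta to the attachment point. Two ring bonds break, C3-O6 and S4-C5. C5 leaves with its two oxygens, one of them O6, as carbon dioxide, and C5-O6 gains double-bond character. The other fragment keeps C3, N7 and S4 as a chain on the aryl group. It is drawn with a triple bond between C3 and N7, a positive charge on N7 and a negative charge on S4.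

Now the forecaster's line of thought. The forecaster thought that the meta ether oxygen would give the forming nitrile little push or pull. It reasoned that nothing on the ring would bring the barrier down by much. The forecaster judged the barrier from that and named a figure. For the geometry, the forecaster pictured C3-O6 as short and partly ester-like in the reactant. It pictured S4-C5 as long and weak. The forecaster expected S4-C5 to be stretched the most at the transition state, since sulfur should tolerate a partly broken bond better. It expected the carbon dioxide fragment to begin forming before the nitrile was complete. The forecaster guessed one length for each of the two bonds from that picture. For the look of the saddle point, the forecaster reasoned that the nitrile sulfide was a high-energy species and that the overall energy change would be uphill. It expected a transition state resembling the products for that reason, a late one.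

Now the calculation, lengths to begin with. For the carbon-oxygen bond, the path starts from a C3-O6 distance of 1.37 Å at the reactant end of the path. Next comes a C3-O6 distance of 2.05 Å at the transition state. The forecast of 1.95 Å for C3-O6 was 0.10 Å too short, which counts as a hit. The sulfur-carbon bond opens with an S4-C5 distance of 1.79 Å at the reactant end of the path. Then the optimised saddle point has an S4-C5 distance of 2.19 Å at the transition state. The forecast of 2.35 Å for S4-C5 was 0.16 Å too long. The guess that S4-C5 would be stretched the most does not hold: C3-O6 has lengthened more.

Energies next. Energies are given in electronic energy at ωB97M-V/def2-TZVP//B3LYP-D3(BJ)/def2-SVP in the gas phase, unless something else is named, and a barrier is counted from the reactant at its lowest located minimum. Between the two sides, the calculation has a 21.7 kcal/mol reaction energy in electronic energy between the separate, relaxed molecules of the two sides at ωB97M-V/def2-TZVP//B3LYP-D3(BJ)/def2-SVP in the gas phase. The step has to clear a 41.1 kcal/mol barrier in electronic energy above the reactant at its lowest located minimum at ωB97M-V/def2-TZVP//B3LYP-D3(BJ)/def2-SVP in the gas phase. The blind forecast of 36.0 kcal/mol for the barrier in electronic energy above the reactant at its lowest located minimum at ωB97M-V/def2-TZVP//B3LYP-D3(BJ)/def2-SVP in the gas phase was 5.1 kcal/mol too low. The path has a single stage.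

That leaves the shape of the saddle point, and one convention for it: by bond order is meant the Wiberg bond order in the IAO basis, by charge the IAO charge, at B3LYP-D3(BJ)/def2-SVP. The bond order of C3-O6 at the transition state, 0.27, is smaller than that of S4-C5, 0.52. The saddle-point structure also has C3-N7 with a bond order of 2.22 at the transition state and C5-O6 with a bond order of 1.54. On charges, the calculation pairs S4 with a charge of 0.35 e at the reactant end of the path with S4 with a charge of 0.11 e at the transition state. For the oxygen in the ring, it sets O6 with a charge of -0.30 e at the reactant end of the path beside O6 with a charge of -0.43 e at the transition state. The carbon that leaves appears as C5 with a charge of 0.37 e at the reactant end of the path and C5 with a charge of 0.51 e at the transition state. As for the sequence, along the path C3-O6 changes before S4-C5. C3-O6 has covered 74% of the way to its product bond order at the transition state, and S4-C5 has covered 50% of the way to its product bond order. C3-O6 is further along than S4-C5 at the transition state. On average the two breaking bonds stand at 62% of their change in bond order at the transition state, and the calculation adds a synchronicity of 0.80 at the transition state. The blind forecast that the transition state would be late holds: the saddle point is late.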